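Look at the groups around the reacting atoms in `C[Si](C)(C)C[N+:2]([CH-:3][C:5](C)=[CH2:7])=[CH2:4]>>C[Si](C)(C)C[N:2]1[CH:3]=[C:5](C)[CH2:7][CH2:4]1`: N2 carries a trimethylsilylmethyl group, C3 next to it carries one hydrogen, and C5 carries a methyl group. The step drawn here, read from left to right, is a 1,5-electrocyclisation of a C-vinyl azomethine ylide. On the left-hand side sits an open-chain molecule with two formal charges: plus on N2 and minus on C3. N2 is double-bonded to C4, a methylene end, and singly bonded to C3. C3 is singly bonded to C5, and C5 is double-bonded to C7, the other methylene end. The reacting chain runs C4, N2, C3, C5, C7, with a methylene group at each of its tips. On the right-hand side sits a neutral molecule with a five-membered ring made of N2, C3, C5, C7 and C4, with nitrogen as its one heteroatom. The new bond is C4-C7, a single bond joining the two methylene ends. The drawing shows no bond breaking outright. N2-C4 drops to a single bond, C5-C7 drops to a single bond, and C3-C5 rises to a double bond. That ring double bond has N2 on C3 and the methyl group on C5.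

All energies are electronic energies in the gas phase; by reaction energy is meant the difference between the reactant and the product, each at its lowest located minimum; both levels are run on one set of geometries, from B3LYP-D3(BJ)/def2-SVP. This step's reaction energy is -35.3 kcal/mol at B3LYP-D3(BJ)/def2-SVP and -32.4 kcal/mol at B3LYP-D3(BJ)/def2-TZVP: a shift of +2.9 kcal/mol. Among the 124 steps counted for this class, the shift has its median at +2.9 kcal/mol; +2.3 kcal/mol to +3.9 kcal/mol holds eight of ten; this step is among those counted and lies inside that span. For a further step of this class, the class's rule gives its reaction energy at B3LYP-D3(BJ)/def2-TZVP as the one at B3LYP-D3(BJ)/def2-SVP plus 2.9 kcal/mol, allowing 1.0 kcal/mol, as far as that span reaches from the median; such a margin covers the move from one level to the other and says nothing of the error left at the second. On this step -35.3 kcal/mol plus 2.9 kcal/mol gives -32.4 kcal/mol, which is the value computed at B3LYP-D3(BJ)/def2-TZVP to the tenth.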